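Faced with `C(c1ccccc1)(c1nn(c([c:1]1[O-:4])C)-c1ccc(C)cc1)=O.[Br:3][CH2:9]c1ccc(F)cc1>>c1c(ccc(c1)-n1c(C)[c:1](c(C(=O)c2ccccc2)n1)[O:4][CH2:9]c1ccc(cc1)F)C.[Br-:3]`, the forecaster reasoned that O4 would attack C9 from the side opposite the bromine and that bromide would leave as the carbon-oxygen bond forms.

The step is an SN2 attack on an alkyl halide by an aryloxide.

What can be read from the drawing alone? The substrate is the anion: O4 carries the negative charge and is bonded to C1 of a five-membered ring with two adjacent nitrogens. The neighbours of C1 in that ring bear a benzoyl group and a methyl group. The fluorobenzyl bromide contributes C9, a methylene carbon bonded to Br3 and to a ring with a para fluorine. One bond forms and one breaks: O4-C9 forms and C9-Br3 breaks.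

What did that leave to be judged? The forecaster reasoned that the charge on O4 would spread into the ring and especially into the benzoyl carbonyl. The forecaster concluded that O4 should be a weaker nucleophile than a simple alkoxide, with a barrier above that of an alkoxide. The forecaster expected the open primary benzylic carbon and the good leaving group to pull the other way. The forecaster expected the step to release energy because a strong carbon-oxygen bond would form and bromide would be a stable anion. The forecaster judged that the transition state should lie somewhat early to roughly central with C9-Br3 stretched and O4-C9 long.

What does the calculation have to say on each count?

The source of both geometries and energies is a neural network potential named OrbMol v2. Numbers mean gas-phase electronic energy, counted from the partners' complex, unless noted.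

How high is the step? The calculation shows a 12.7 kcal/mol barrier, and the blind guess of 12.0 kcal/mol for the barrier ended up 0.7 kcal/mol too low. One initial conformer lies behind the barrier.

Next, what does the saddle point look like? How nearly in line are O4, C9 and Br3 there? The computed structure shows an angle O4-C9-Br3 of 166° at the saddle.

To weigh the bonds, a definition is needed. Bond orders (Wiberg) and charges stem from GFN2-xTB.

What is the state of the three bonds around O4 and C9? The saddle point carries a bond order of 0.27 for O4-C9 at the saddle point, a bond order of 0.49 for C9-Br3 and a bond order of 1.29 for C1-O4.

Which partner holds the charge there? The substrate has given up charge at the transition state, and the fluorobenzyl bromide has taken up charge at the transition state.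

What remains to be known is how long the two changing bonds are. The fluorobenzyl bromide as reactant has C9-Br3 at 1.97 Å at the path's start. The computed saddle point has C9-Br3 measuring 2.43 Å at the saddle point, and the guess of 2.35 Å for C9-Br3 ended up 0.08 Å too short.

And the forming bond? The product has O4-C9 at 1.45 Å at the path's product end. The saddle point holds O4-C9 at 2.10 Å at the transition state, and the guess of 2.02 Å for O4-C9 turned out 0.08 Å too short. The potential was fitted to ωB97M-V in def2-TZVPD.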